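Start with what is drawn. The reactant `C/[CH:8]=[CH:5]/[CH2:6][O:1][c:4]1cc[c:2](Br)[cH:10][cH:3]1` is an aryl ether: O1 links the ring carbon C4 to the methylene carbon C6. C6 is joined to C5, and C5 is double-bonded to C8, which carries a methyl group. On the ring, C3 sits next to C4 and still bears a hydrogen. C10 comes next, and then C2, which holds the bromine, opposite the oxygen-bearing carbon.

The product `[CH2:6]=[CH:5][C@@H:8](C)[C@H:3]1[CH:10]=[C:2](Br)C=C[C:4]1=[O:1]` tells what has to happen. C3-C8 forms, which ties the methyl-bearing carbon to the ring. O1-C6 breaks, which frees the methylene end. C4-O1 rises to a double bond, a ketone. C6-C5 rises to a double bond, now a terminal vinyl group, and C5-C8 drops to a single bond. C3 ends up with four single bonds, and the ring is left as a cyclohexadienone with the bromine still on C2. C3 and C8 both become stereocentres.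

At the saddle point six of the labelled atoms, O1, C4, C3, C8, C5 and C6, make up a ring, and its shape is a boat. The changes at C10 and C2 lie outside that ring.

The questions for a chemist who reads such a result are plain. How high is the barrier for this step? How far does the number depend on the level that is chosen for the energy, when the geometries stay as they were optimised?

A word on conventions comes before any energy: the level is B3LYP-D3(BJ)/def2-SVP in the gas phase and the energies are given in electronic energy, unless something else is named; a barrier is counted from the reactant at its lowest located minimum.

For the climb from the ether to the boat saddle point, on the geometries optimised at B3LYP-D3(BJ)/def2-SVP, the saddle point's and those of the minima on both sides, the barrier in electronic energy above the reactant at its lowest located minimum in the gas phase comes to 35.8 kcal/mol at B3LYP-D3(BJ)/def2-SVP, 35.0 kcal/mol at B3LYP-D3(BJ)/6-31G(d), 38.6 kcal/mol at PBE0-D3(BJ)/def2-TZVP and 43.0 kcal/mol at ωB97M-V/def2-TZVP.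

The reaction energies deserve a paragraph of their own. The geometry's own level yields a reaction energy of 13.7 kcal/mol in electronic energy between the separate, relaxed molecules of the two sides at B3LYP-D3(BJ)/def2-SVP in the gas phase. With the other basis set comes a reaction energy of 13.1 kcal/mol in electronic energy between the separate, relaxed molecules of the two sides at B3LYP-D3(BJ)/6-31G(d)//B3LYP-D3(BJ)/def2-SVP in the gas phase. Next stands a reaction energy of 13.4 kcal/mol in electronic energy between the separate, relaxed molecules of the two sides at PBE0-D3(BJ)/def2-TZVP//B3LYP-D3(BJ)/def2-SVP in the gas phase. The remaining single points return a reaction energy of 11.4 kcal/mol in electronic energy between the separate, relaxed molecules of the two sides at ωB97M-V/def2-TZVP//B3LYP-D3(BJ)/def2-SVP in the gas phase.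

Now the shifts of the barrier against the geometry's own level, in the same order. Going from B3LYP-D3(BJ)/def2-SVP to B3LYP-D3(BJ)/6-31G(d)//B3LYP-D3(BJ)/def2-SVP, in electronic energy in the gas phase, moves the barrier, counted from the reactant at its lowest located minimum, by 0.8 kcal/mol, which counts as about the same. Going from B3LYP-D3(BJ)/def2-SVP to PBE0-D3(BJ)/def2-TZVP//B3LYP-D3(BJ)/def2-SVP, in electronic energy in the gas phase, raises the barrier, counted from the reactant at its lowest located minimum, by 2.8 kcal/mol. Going from B3LYP-D3(BJ)/def2-SVP to ωB97M-V/def2-TZVP//B3LYP-D3(BJ)/def2-SVP, in electronic energy in the gas phase, raises the barrier, counted from the reactant at its lowest located minimum, by 7.2 kcal/mol.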